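`c1coc(C[C:2](=[O:6])[CH2:1][SiH3:7])c1>>c1coc(C[C:2]([O:6][SiH3:7])=[CH2:1])c1`

`COC(=O)CC[C:2](=[O:6])[CH2:1][SiH3:7]>>COC(=O)CC[C:2]([O:6][SiH3:7])=[CH2:1]`

Read from left to right, both reactions drawn here are of one class: each is a 1,3-shift of a silyl group from carbon to oxygen.

What stays the same in both reactions is the reacting core: a ketone whose carbonyl carbon C2 carries the oxygen O6 and the methylene carbon C1, with the silyl group bound to C1 through Si7. In both the 2-furyl member and the (methoxycarbonyl)methyl member, the new bond Si7-O6 forms and Si7-C1 breaks. C2-O6 drops to a single bond, and C1-C2 rises to a double bond. The other side of C2 is common ground as well: in each reactant a second, unlabelled methylene carbon is attached to C2. The one thing changed is what that methylene carries. In the 2-furyl member it holds a furan ring, joined through the ring carbon next to the ring oxygen. In the (methoxycarbonyl)methyl member it holds another methylene capped by a methyl ester. Either group stands two bonds from C2; it sits on no reacting atom and next to none. Each product is a silyl enol ether: C1 is a terminal methylene double-bonded to C2, O6 carries the silyl group, and the furan ring or the ester is untouched.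

Every barrier below is an electronic energy at B3LYP-D3(BJ)/def2-SVP; one set of geometries, from the gas phase, serves both media; no lower barrier is named where the two lie within 1.0 kcal/mol; for either member a barrier is the height above the reactant at its lowest located minimum.

For the 2-furyl member the barrier in the gas phase is 33.8 kcal/mol, for the (methoxycarbonyl)methyl member it is 32.2 kcal/mol; the gap is 1.6 kcal/mol, and the lower barrier is the (methoxycarbonyl)methyl member's.

In a conductor-like polarizable continuum model of acetonitrile one finds a barrier of 34.1 kcal/mol for the 2-furyl member and of 32.0 kcal/mol for the (methoxycarbonyl)methyl member: the (methoxycarbonyl)methyl member has the lower barrier, by 2.1 kcal/mol.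

With the change of medium the 2-furyl member's barrier moves by +0.3 kcal/mol and the (methoxycarbonyl)methyl member's by -0.2 kcal/mol; with its sign, as the (methoxycarbonyl)methyl member's barrier less the 2-furyl member's, the gap reads -1.6 kcal/mol and then -2.1 kcal/mol: a move of 0.5 kcal/mol.

Taking the counted pairs of the class together, 196 pairs of 185 reactions, by size, the median move is 0.8 kcal/mol for a barrier and 0.5 kcal/mol for a gap, and eight gaps of ten move by 0.9 kcal/mol or less; where the gap is called in the gas phase, in 127 pairs, the order holds in the conductor-like model of acetonitrile in 114, turns in none and is too close to call in 13; this pair is among those counted.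

Where a further pair of the class comes in, the gap in the gas phase stands for the gap in the conductor-like model of acetonitrile, give or take 0.9 kcal/mol in eight cases of ten; against a gap's 0.5 kcal/mol, a barrier's own median move is 0.8 kcal/mol: more, but not twice as much; the 0.9 kcal/mol comes from the spread of the gaps' moves and says nothing of the error of the continuum model.

This pair's gap moves by 0.5 kcal/mol, within the allowance of 0.9 kcal/mol; the (methoxycarbonyl)methyl member has the lower barrier in the gas phase and in the conductor-like model of acetonitrile alike: the order holds.

How often such an estimate holds was counted on some computed cases of the class; for further cases it may hold less often.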